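A: The reaction as drawn is `[nH]1c(nc2[nH]cnc2/c1=N\O)NC(c1ccc(-[c:4]2[n:5][n:10][c:7](C)[n:8][n:3]2)cc1)=O.[CH2:11]=[CH:9]OC>>c1cc(C(Nc2nc3c(nc[nH]3)/c(=N\O)[nH]2)=O)ccc1[C@:4]12[CH2:11][C@@H:9]([C@:7](C)([N:8]=[N:3]1)[N:10]=[N:5]2)OC`. In the substrate, C7 carries a methyl group and C4 carries a benzene ring whose para position bears an amide. In the methyl vinyl ether, C9 carries the methoxy group and C11 is a bare methylene end.

B: Which bonds have to change?

A: C4-C11 and C7-C9 form. C11-C9 turns into a single bond. N3-C4, C4-N5, C7-N8 and C7-N10 drop to single bonds as well, while N8-N3 and N5-N10 each rise to a double bond.

B: So each ring carbon, C4 and C7, gains one carbon partner.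

A: As drawn, the step is a cycloaddition of an alkene to a tetrazine, as far as the bicycle that still holds nitrogen.

B: The two ring carbons differ in their substituents, and so do the two alkene carbons. Which new bond is the shorter at the saddle point, the one to the methylene carbon or the one to the methoxy-bearing carbon?

A: The saddle point shows C4-C11 at 2.01 Å and C7-C9 at 2.20 Å at the transition state.

B: And how far have those bonds formed?

A: The charges and the Wiberg bond orders are those of GFN2-xTB. The two new bonds show a C4-C11 bond order of 0.40 at the saddle and a C7-C9 bond order of 0.25.

B: What about the old bonds of the alkene and the ring?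

A: The alkene has a C11-C9 bond order of 1.44. The two nitrogen pairs show an N8-N3 bond order of 1.54 and an N5-N10 bond order of 1.56. Around C4 the computation shows an N3-C4 bond order of 1.19 and a C4-N5 bond order of 1.18. Around C7 it has a C7-N8 bond order of 1.24 and a C7-N10 bond order of 1.24.

B: Which partner gives electrons?

A: The methyl vinyl ether has given up electron density at the transition state, and the substrate has taken up electron density at the saddle point.

B: How high is the climb?

A: Gas-phase electronic energy is meant, counted from the isolated molecules. The neural network potential OrbMol v2 gave both geometries and energies. The potential approximates ωB97M-V/def2-TZVPD. A small network trained on similar steps at the potential's target DFT level corrected geometries and energies alike. The step has a barrier of 14.8 kcal/mol. A single initial conformer lies behind the barrier.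

B: And the product side?

A: The calculation assigns the step a reaction energy of -17.0 kcal/mol between the isolated, relaxed molecules of both sides.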